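Two bonds have to form and two have to break in `C[Se:4]c1cccc(Cl)c1.C[C:8](=[O:6])[O:1][OH:2]>>C[Se@@:4](c1cccc(Cl)c1)=[O:2].C[C:8]([OH:6])=[O:1]`: Se4-O2 and H2-O6 form, while O2-O1 and O2-H2 break. In the same drawing O1-C8 rises to a double bond and C8-O6 drops to a single bond. Se4 keeps its methyl group and its chlorine-bearing ring and takes on O2; H2 passes from O2 to O6. As drawn, from left to right, this step is an oxidation of a selenide to the selenoxide by a peracid.

How high is the saddle point between these two ends? When one number is quoted for it, which kind of energy, which zero, which level and which medium stand behind that number?

As a reference point, the level is ωB97M-V/def2-TZVP//B3LYP-D3(BJ)/def2-SVP in the gas phase, the energies are given in electronic energy and a barrier is counted from the complex of the two partners, unless something else is named. The saddle point presents a barrier that comes to 22.1 kcal/mol above the complex of the two partners, in electronic energy at ωB97M-V/def2-TZVP//B3LYP-D3(BJ)/def2-SVP in the gas phase.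

The kinds of energy come next, one at a time. The first addition brings a barrier that comes to 20.8 kcal/mol above the complex of the two partners, in electronic energy with zero-point energy at ωB97M-V/def2-TZVP//B3LYP-D3(BJ)/def2-SVP in the gas phase. The next kind brings a barrier that comes to 20.6 kcal/mol above the complex of the two partners, in enthalpy at ωB97M-V/def2-TZVP//B3LYP-D3(BJ)/def2-SVP in the gas phase. The harmonic treatment then brings a barrier that comes to 20.0 kcal/mol above the complex of the two partners, in free energy (harmonic, 1 atm) at ωB97M-V/def2-TZVP//B3LYP-D3(BJ)/def2-SVP in the gas phase. In the treatment of low modes after Grimme, the entropy of each vibration lies between that of a harmonic oscillator and that of a free rotor, the softer the vibration the closer to the rotor, while zero-point energy and enthalpy stay harmonic. That treatment brings a barrier that comes to 20.5 kcal/mol above the complex of the two partners, in free energy (low modes after Grimme, 1 atm) at ωB97M-V/def2-TZVP//B3LYP-D3(BJ)/def2-SVP in the gas phase. With the standard state changed, the two treatments bring a barrier that comes to 20.0 kcal/mol above the complex of the two partners, in free energy (harmonic, 1 M) at ωB97M-V/def2-TZVP//B3LYP-D3(BJ)/def2-SVP in the gas phase and a barrier that comes to 20.5 kcal/mol above the complex of the two partners, in free energy (low modes after Grimme, 1 M) at ωB97M-V/def2-TZVP//B3LYP-D3(BJ)/def2-SVP in the gas phase.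

The same ladder can also be read from the level that supplied the geometries. The barrier, counted from the complex of the two partners, falls by 1.3 kcal/mol when electronic energy with zero-point energy takes the place of electronic energy at B3LYP-D3(BJ)/def2-SVP in the gas phase, and the barrier, counted from the complex of the two partners, falls by 1.5 kcal/mol when enthalpy takes the place of electronic energy at B3LYP-D3(BJ)/def2-SVP in the gas phase. The barrier, counted from the complex of the two partners, falls by 2.1 kcal/mol when free energy (harmonic, 1 atm) takes the place of electronic energy at B3LYP-D3(BJ)/def2-SVP in the gas phase, and the barrier, counted from the complex of the two partners, falls by 1.6 kcal/mol when free energy (low modes after Grimme, 1 atm) takes the place of electronic energy at B3LYP-D3(BJ)/def2-SVP in the gas phase.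

Now the structures stay and the method changes. Keeping the structures of the saddle point and of the minima on both sides as B3LYP-D3(BJ)/def2-SVP gave them, the barrier in electronic energy above the complex of the two partners in the gas phase is 14.3 kcal/mol at B3LYP-D3(BJ)/def2-SVP, 7.4 kcal/mol at B3LYP/6-31G(d), 25.6 kcal/mol at M06-2X/def2-TZVP, 14.6 kcal/mol at PBE0-D3(BJ)/def2-TZVP and 22.1 kcal/mol at ωB97M-V/def2-TZVP. Each change can also be read as a shift against the level of the geometries. In electronic energy in the gas phase, the change from B3LYP-D3(BJ)/def2-SVP to B3LYP/6-31G(d)//B3LYP-D3(BJ)/def2-SVP lowers the barrier, counted from the complex of the two partners, by 6.9 kcal/mol. In electronic energy in the gas phase, the change from B3LYP-D3(BJ)/def2-SVP to M06-2X/def2-TZVP//B3LYP-D3(BJ)/def2-SVP raises the barrier, counted from the complex of the two partners, by 11.3 kcal/mol. In electronic energy in the gas phase, the change from B3LYP-D3(BJ)/def2-SVP to PBE0-D3(BJ)/def2-TZVP//B3LYP-D3(BJ)/def2-SVP moves the barrier, counted from the complex of the two partners, by 0.3 kcal/mol: the two values count as about the same.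

Last come the solvent shifts, two for each solvent. Going from the gas phase to a conductor-like polarizable continuum model of acetonitrile at B3LYP-D3(BJ)/def2-SVP, in electronic energy, lowers the barrier, counted from the complex of the two partners, by 2.8 kcal/mol, and going from the gas phase to the SMD (solvation model based on density) continuum model of acetonitrile at B3LYP-D3(BJ)/def2-SVP, in electronic energy, lowers the barrier, counted from the complex of the two partners, by 2.2 kcal/mol. Going from the gas phase to a conductor-like polarizable continuum model of toluene at B3LYP-D3(BJ)/def2-SVP, in electronic energy, lowers the barrier, counted from the complex of the two partners, by 1.4 kcal/mol, and going from the gas phase to the SMD (solvation model based on density) continuum model of toluene at B3LYP-D3(BJ)/def2-SVP, in electronic energy, lowers the barrier, counted from the complex of the two partners, by 1.5 kcal/mol.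

Where does the step lead? The path ends on a reaction energy that comes to -36.1 kcal/mol between the minima at the two ends of the path, in electronic energy at ωB97M-V/def2-TZVP//B3LYP-D3(BJ)/def2-SVP in the gas phase. It also shows a reaction energy that comes to -33.3 kcal/mol between the minima at the two ends of the path, in electronic energy at B3LYP-D3(BJ)/def2-SVP in the gas phase.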